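A: Look at the groups in `O=[N+](/C=C1/N(CCN1)Cc1c[n:3]cnc1)[O-].[CH2:4](c1ccc(F)cc1)[Br:5]>>c1cc(ccc1[CH2:4][n+:3]1cc(cnc1)CN1CCN/C1=C\[N+](=O)[O-])F.[Br-:5]`. In the substrate N3 sits in the ring with a carbon on either side, each bearing one hydrogen, and it carries no substituent. C4 is a methylene carbon that bears Br5 and the para-fluorophenyl ring.

B: And the rest of the substrate?

A: The ring has six atoms, two of them nitrogen. A methylene link joins it to a five-membered ring with two nitrogens, and that ring bears an exocyclic carbon-carbon double bond ending in the nitro group.

B: Which bonds change?

A: N3-C4 forms and C4-Br5 breaks. In the product N3 carries a positive formal charge, and bromide stands apart as an anion.

A: The step is a substitution of halide by a pyridine-type ring nitrogen.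

B: How high is the barrier, then? In which kind of energy is it quoted, and counted from where?

A: Take one convention: the scale is gas-phase electronic energy, from the isolated molecules, unless noted. Behind both energies and geometries stands the neural network potential OrbMol v2. The calculation gives the step a 23.9 kcal/mol barrier, in electronic energy, above the separated molecules. The path was followed from one starting conformer.

B: That is bare electronic energy. What does free energy make of the same saddle point?

A: Free energy here treats the low modes after Grimme: each vibration's entropy lies between that of a harmonic oscillator and that of a free rotor, the softer the vibration the nearer the rotor, while zero-point energy and enthalpy stay harmonic. On this treatment this step carries a 39.1 kcal/mol barrier, in free energy (low modes treated after Grimme, at 298 K and 1 atm), above the separate molecules. On the scale of free energy, the barrier counted from the separated molecules lies 15.2 kcal/mol higher than in electronic energy.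

B: Where else can the count begin for two partners?

A: The two partners also form a pair on the reactant side. The saddle point also carries a 34.6 kcal/mol barrier, in electronic energy, above the partners' complex. From the complex of the two partners the electronic barrier is 10.7 kcal/mol higher than from the isolated molecules.

B: And in free energy?

A: There the same saddle point carries a 35.8 kcal/mol barrier, in free energy, above the complex of the two partners. The potential was fitted to ωB97M-V in def2-TZVPD.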